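`F[C:4][F:7].CC[C:9]#[C:8]c1ccc(C(C)=O)cc1`

Start with what sits where. C4 is a bare carbon with two fluorines on it, one of them F7, and nothing else. The alkyne carbon C8 carries a benzene ring with an acetyl group in the para position, and its partner C9 carries an ethyl group. The step as drawn is `F[C:4][F:7].CC[C:9]#[C:8]c1ccc(C(C)=O)cc1>>CC[C:9]1=[C:8](c2ccc(C(C)=O)cc2)[C@:4]1(F)[F:7]`. The step drawn here, read from left to right, is an addition of a singlet carbene to an alkyne (a cyclopropene forms). Two bonds form, C4-C9 and C4-C8. The drawn product has a three-membered ring with both fluorines on one carbon.

The forecaster reasoned that both bonds would form in one passage with no intermediate. The forecaster reasoned that the two fluorines would feed the empty orbital of C4 and tame the carbene. The forecaster expected a real barrier from the complex, since a tamed carbene and a tight triple bond would both hold the step back. The forecaster expected an early transition state with long forming bonds because closing the ring should give off plenty of energy. The two alkyne carbons should also differ. The forecaster reasoned that contact at C9 would put partial positive charge on C8, where the aryl ring could spread it. Contact at C8 would leave that charge on C9 with only an ethyl group to help. The ethyl side should also be the more open one. So C4-C9 was expected to form ahead of C4-C8 in one continuous descent.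

Now to the calculation, with C4-C9 and C4-C8 as the bonds to follow. In what follows, energies are given in electronic energy at B3LYP-D3(BJ)/def2-SVP in the gas phase, unless something else is named, and a barrier is counted from the complex of the two partners. For how far a bond has come, the bond orders are of Wiberg's kind, in the IAO basis.

How many stages does the path have? The blind forecast that the path would run in one stage holds: the path has a single stage.

Where on the path does the transition state lie? The transition state lies at 28% of the stretch of the path in which the bonds change. At that point, look at C4-C9 and C4-C8: at 28% of the stretch of the path in which the bonds change the electronic energy at B3LYP-D3(BJ)/def2-SVP in the gas phase is 5.0 kcal/mol above the complex of the two partners, with C4-C9 at 2.05 Å (bond order 0.34), C4-C8 at 2.52 Å (0.23). The blind forecast that the transition state would be early holds: the two forming bonds have made 27% of their change in bond order at the transition state, on average: by that measure (under 40% early, over 60% late) it is early; where it lies on the way, in per cent of the stretch, is another measure.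

The climb comes out as a barrier in electronic energy above the complex of the two partners at ωB97M-V/def2-TZVP//B3LYP-D3(BJ)/def2-SVP in the gas phase that comes to 8.8 kcal/mol, and as a barrier in electronic energy above the complex of the two partners at B3LYP-D3(BJ)/def2-SVP in the gas phase that comes to 5.0 kcal/mol. The blind forecast of 12.0 kcal/mol for the barrier in electronic energy above the complex of the two partners at B3LYP-D3(BJ)/def2-SVP in the gas phase came out 7.0 kcal/mol too high.

Do C4-C9 and C4-C8 change together or one after the other? The blind forecast that C4-C9 would change before C4-C8 along the path holds: along the path C4-C8 lags behind C4-C9. C4-C9 reaches half of its change at 38% of the stretch of the path in which the bonds change, and C4-C8 reaches half of its change at 63% of that stretch.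

Next, look at C4-C8 and C4-C9 again: at 98% of the stretch of the path in which the bonds change the electronic energy at B3LYP-D3(BJ)/def2-SVP in the gas phase is 32.1 kcal/mol below the complex of the two partners, with C4-C9 at 1.43 Å (bond order 1.03), C4-C8 at 1.57 Å (0.86). The point at 98% of that stretch is not the path's end: its energy stands 18.6 kcal/mol above the minimum at the product end of the path. The step has a reaction energy of -50.7 kcal/mol in electronic energy between the minima at the two ends of the path at B3LYP-D3(BJ)/def2-SVP in the gas phase.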